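What has to happen in this step, and how high is its barrier: `CC(C)C[C@H]1C(=O)NC(=O)[C@H](c2ccccc2)[N:2]1CCC[CH2:9][Br:8]>>CC(C)C[C@H]1C(=O)NC(=O)[C@H](c2ccccc2)[N+:2]12CCC[CH2:9]2.[Br-:8]`?

Let's go through it from the structures. N2-C9 forms and C9-Br8 breaks. What happens here is a ring closure in which an amine expels bromide from its own chain.

Now look at what surrounds those atoms. The reactant carries a ring of six atoms, which holds two carbonyl groups and a nitrogen bearing hydrogen. N2 is the other ring nitrogen. Its two ring neighbours bear the phenyl group and the isobutyl group, and its third bond goes to a chain of four carbons. C9 is the methylene carbon at the far end of that chain, and it holds Br8. In the product, N2 holds four carbons and bears a formal positive charge, while Br8 is a bromide ion. The product has a new ring of five atoms beside the old ring, and the two rings share one atom.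

The drawing leaves some questions open. How long are the two bonds at the saddle point, and how far has each one changed there?

Take the bond to bromine as a reference, with a C9-Br8 length of 1.95 Å at the reactant end. The saddle point shows lengths of 1.97 Å for N2-C9 and 2.57 Å for C9-Br8 at the transition state. For the other bond, the computation returns N2-C9 measuring 1.53 Å at the end of the path.

To put a figure on how far each bond has changed, note that GFN2-xTB yielded the Wiberg bond orders. The saddle point carries an N2-C9 bond order of 0.37 at the transition state, alongside a C9-Br8 bond order of 0.50.

That brings us to your question about energy. Here, counting starts at the minimum at the start of the path, in gas-phase electronic energy, except where stated. OrbMol v2 (a neural network potential) gave energies and coordinates.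

So how high is the climb? The computation yields a barrier of 29.8 kcal/mol. The path began from one initial conformer.

And what about the energy of the products? The step comes out with a reaction energy of 6.9 kcal/mol, between the minima at either end, the products staying together as an ion pair. The potential aims to copy ωB97M-V with def2-TZVPD. The reaction energy is uphill only because nothing solvates the ions in the gas phase: in a polar solvent such a ring closure runs downhill, to the ammonium salt.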